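`N/[CH:4]=[N:7]\[CH:6](N)[NH2:5]`

I start with what is drawn. C4 carries one amino group and one hydrogen. It is double-bonded to N7. N7 carries no hydrogen and links C4 to C6. C6 carries two amino groups and one hydrogen. One of those amino groups is N5. That is my whole starting picture: one nitrogen bridge with two carbons on it, and three amino groups shared between them.

Here is the step: `N/[CH:4]=[N:7]\[CH:6](N)[NH2:5]>>N[CH:4](/[N:7]=[CH:6]/N)[NH2:5]`. Now I read the product side. C4 now holds two amino groups, and one of them is N5. C6 holds one amino group and a double bond to N7. So I can name the changes. N5-C4 forms. C6-N5 breaks. C4-N7 drops to a single bond. C6-N7 rises to a double bond. N5 has moved from C6 to C4 across N7. The reacting atoms C4, N7, C6 and N5 make a ring of four atoms at the transition state.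

What should happen here? The forecaster pictured N5 attacking C4 with its lone pair. It expected N7 to act as the pivot. It reasoned that the ring would force an awkward geometry on N5. It also reasoned that the amino lone pairs would keep the barrier down. The forecaster argued that equivalent ends would put the transition state in the centre. It expected a single concerted stage with no intermediate. It concluded that the two bond changes would be simultaneous.

I turn to the calculation, and the level is B3LYP-D3(BJ)/def2-SVP in the gas phase and the energies are given in electronic energy, unless something else is named; a barrier is counted from the minimum at the reactant end of the path. For the bonds, the bond orders are of Wiberg's kind, in the IAO basis. I watch N5 and its two partners, C4 and C6. At 25% of the stretch of the path in which the bonds change the electronic energy at B3LYP-D3(BJ)/def2-SVP in the gas phase is 54.9 kcal/mol above the minimum at the reactant end of the path, with N5-C4 at 2.00 Å (bond order 0.31), C6-N5 at 1.54 Å (0.89).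

Where is the top of the path? The transition state lies at 52% of the stretch of the path in which the bonds change. The blind forecast that the transition state would be central holds: judged by how far the bond changes have come, the transition state is central.

How high is it? The calculation gives a 60.7 kcal/mol barrier in electronic energy above the minimum at the reactant end of the path at B3LYP-D3(BJ)/def2-SVP in the gas phase. The same saddle-point geometry carries a 59.1 kcal/mol barrier in electronic energy above the minimum at the reactant end of the path at ωB97M-V/def2-TZVP//B3LYP-D3(BJ)/def2-SVP in the gas phase. On the height: the blind forecast of 35.0 kcal/mol for the barrier in electronic energy above the minimum at the reactant end of the path at B3LYP-D3(BJ)/def2-SVP in the gas phase came out 25.7 kcal/mol too low.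

Do N5-C4 and C6-N5 change together or one after the other? The blind forecast that the two bonds would change together along the path does not hold: along the path N5-C4 changes before C6-N5. I want a number for each bond. N5-C4 reaches half of its change at 36% of the stretch of the path in which the bonds change, and C6-N5 reaches half of its change at 63% of that stretch.

How many stages does the path have? The blind forecast that the path would run in one stage holds: the path runs in one stage.

Now I check C6-N5 once more, with N5 still in view. At 74% of the stretch of the path in which the bonds change the electronic energy at B3LYP-D3(BJ)/def2-SVP in the gas phase is 54.0 kcal/mol above the minimum at the reactant end of the path, with N5-C4 at 1.57 Å (bond order 0.86), C6-N5 at 1.95 Å (0.31). The point at 74% of that stretch is not the path's end: its energy stands 47.6 kcal/mol above the minimum at the product end of the path. Last comes a 6.4 kcal/mol reaction energy in electronic energy between the minima at the two ends of the path at B3LYP-D3(BJ)/def2-SVP in the gas phase.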